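`C[C:6]([CH:1]=[CH2:8])=[CH2:3].C[N:2]=[O:7]>>C[C:6]1=[CH:1][CH2:8][N:2](C)[O:7][CH2:3]1`

`CS(=O)(=O)[C:6]([CH:1]=[CH2:8])=[CH2:3].C[N:2]=[O:7]>>CS(=O)(=O)[C:6]1=[CH:1][CH2:8][N:2](C)[O:7][CH2:3]1`

Read from left to right, both reactions drawn here are of one class: each is a hetero-Diels-Alder reaction of a diene with a heterodienophile.

The single change between the two structures is the group on C6 of the diene: a methyl group in the methyl member, a methylsulfonyl group, bonded through its sulfur, in the methylsulfonyl member. In each diene, C3 and C6 share a double bond, C1 and C8 share another, and a single bond joins C1 to C6. The methyl member's diene is isoprene; the methylsulfonyl member's is a butadiene carrying the sulfonyl group. The partner in both is nitrosomethane, with a methyl group on N2 and a double bond between N2 and O7.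

Two bonds form in each member: C8-N2 and C3-O7. C6-C3 drops to a single bond, C8-C1 drops to a single bond, N2-O7 drops to a single bond, and C1-C6 rises to a double bond. C6 takes on no new bond itself. It is bonded directly to C3, which takes the new bond to O7, and it lies two bonds from C8, which takes the new bond to N2.

Each product is a six-membered ring running C6, C1, C8, N2, O7, C3 and back to C6. N2 and O7 are bonded to each other, N2 carries its methyl group, and the ring's one double bond joins C1 and C6, with the varied group on C6.

At 1.0 kcal/mol or less a gap counts as too close to call; both members' barriers are counted from the separated molecules; no structure is optimised anew for either level: the geometries are those of B3LYP-D3(BJ)/def2-SVP; the kind of energy and the medium stay the same throughout: electronic energy, in the gas phase. The members are compared by their exo transition states, and the endo ones are left out.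

At M06-2X/def2-TZVP the barrier is 22.2 kcal/mol for the methyl member and 18.3 kcal/mol for the methylsulfonyl member; between the two lies a gap of 3.9 kcal/mol, the methylsulfonyl member being the lower.

At ωB97M-V/def2-TZVP, the methyl member has a barrier of 22.5 kcal/mol and the methylsulfonyl member one of 18.6 kcal/mol: the methylsulfonyl member has the lower one, by 3.9 kcal/mol.

The barriers move by +0.3 kcal/mol for the methyl member and by +0.3 kcal/mol for the methylsulfonyl member between M06-2X/def2-TZVP and ωB97M-V/def2-TZVP: taken as the methylsulfonyl member's barrier less the methyl member's, the gap is -3.9 kcal/mol before the change and after, no move to the tenth.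

Taking the counted pairs of the class together, 527 pairs of 530 reactions, a barrier's move has a median size of 0.5 kcal/mol, a gap's move one of 0.2 kcal/mol, and eight of ten gaps move by no more than 0.4 kcal/mol; among the 379 pairs with a called gap at M06-2X/def2-TZVP the order is the same at ωB97M-V/def2-TZVP for 361, the other way round for none and too close to call for 18; this pair is among those counted.

Turning to a further pair of the class, the gap at ωB97M-V/def2-TZVP is usually found within 0.4 kcal/mol of the gap at M06-2X/def2-TZVP; the barriers themselves move at least twice as far: 0.5 kcal/mol in the median against 0.2 kcal/mol; the 0.4 kcal/mol comes from the spread of the gaps' moves and holds nothing of the error of either level.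

With 0.0 kcal/mol, the move of this pair's gap lies within the 0.4 kcal/mol that eight of ten keep; the methylsulfonyl member has the lower barrier at M06-2X/def2-TZVP and at ωB97M-V/def2-TZVP alike: the order holds.

How often such an estimate holds was counted on some computed cases of the class; for further cases it may hold less often.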